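`C/[N+:8]([CH2-:6])=[CH:2]/[C:3](C)=O.c1coc(C[C:7]#[CH:5])n1`

What happens to the barrier of this ring closure when the group on the carbon next to C7 is changed?

Let us begin with the drawing. Here is the oxazol-2-yl member as a labelled reaction: `C/[N+:8]([CH2-:6])=[CH:2]/[C:3](C)=O.c1coc(C[C:7]#[CH:5])n1>>C[N:8]1[CH2:6][CH:5]=[C:7](Cc2ncco2)[C@@H:2]1[C:3](C)=O`. The molecule that stays the same in all six members is `[CH2-:6]/[N+:8](C)=[CH:2]\[C:3](C)=[O:9]`. Read it from one end to the other. C6 is a methylene end with a formal negative charge. It is bonded to N8, which has a formal positive charge and carries a methyl group. C2 is doubly bonded to N8 and carries an acetyl group, whose carbonyl carbon is C3. The other molecule is a terminal alkyne: C5 carries a hydrogen and C7 carries a methylene group. The varied group sits on that methylene, two bonds away from C7.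

Two bonds form in each member, C2-C7 and C6-C5. The product is a ring of five atoms as drawn, here `C[C:3](=O)[C@H:2]1[C:7](Cc2ncco2)=[CH:5][CH2:6][N:8]1C`. In that ring C5 and C7 are joined by a double bond, and the C2-N8 double bond has become a single bond.

Now sort the six by the first atom of the varied group. In the ethoxy, trifluoromethoxy and methoxycarbonyloxy members that atom is an oxygen, as in `C#CCOC(F)(F)F`. In the oxazol-2-yl and 3-furyl members it is a ring carbon, as in `C#CCc1ccoc1`. In the methoxymethyl member it is a chain carbon, and the oxygen stands one atom further out: `C#CCCOC`.

What would one predict from these drawings alone? The forecaster reasoned that the unchanging molecule would act as the electron-rich partner and that the barrier would depend on how low the empty orbital of the alkyne sat. It reasoned that a withdrawing group would pull density from the triple bond and would bring the barrier down. The forecaster expected that the trifluoromethoxy group would withdraw the most and give the lowest barrier. The methoxycarbonyloxy group should come next, with its carbonyl draining the oxygen lone pairs. The oxazol-2-yl ring should withdraw moderately through its carbon between nitrogen and oxygen. The forecaster thought that the ethoxy oxygen would withdraw and donate at once and should sit in the middle, but was mistaken about the donation, since the saturated methylene keeps the oxygen lone pairs out of conjugation with the triple bond. The 3-furyl ring should barely activate the triple bond. The forecaster reasoned that the methoxymethyl oxygen lay one carbon further from C7 and that its diluted effect would give the highest barrier.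

Turn now to the calculation, and to its terms: here the level is ωB97M-V/def2-TZVP//B3LYP-D3(BJ)/def2-SVP in the gas phase, energies are told in electronic energy and a barrier is measured from the separated molecules, save where something else is named. The blind forecast that the barriers would rise in the order the trifluoromethoxy member, the methoxycarbonyloxy member, the oxazol-2-yl member, the ethoxy member, the 3-furyl member and the methoxymethyl member holds as far as the calculation tells them apart: in rising order of the barrier in electronic energy above the separated molecules at ωB97M-V/def2-TZVP//B3LYP-D3(BJ)/def2-SVP in the gas phase: the oxazol-2-yl member, 3.1 kcal/mol, and the trifluoromethoxy member, 3.2 kcal/mol, and the methoxycarbonyloxy member, 3.3 kcal/mol, and the ethoxy member, 3.4 kcal/mol, about the same; the 3-furyl member, 4.6 kcal/mol; the methoxymethyl member, 7.9 kcal/mol. The calculation gives a range of 4.8 kcal/mol between the lowest and the highest value of the barrier in electronic energy above the separated molecules at ωB97M-V/def2-TZVP//B3LYP-D3(BJ)/def2-SVP in the gas phase in the series.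

Now the reaction energies. Start with the groups bound through oxygen, where we meet a reaction energy for the trifluoromethoxy member of -75.2 kcal/mol in electronic energy between the separate, relaxed molecules of the two sides at ωB97M-V/def2-TZVP//B3LYP-D3(BJ)/def2-SVP in the gas phase. Beside it stands a reaction energy for the methoxycarbonyloxy member of -74.7 kcal/mol in electronic energy between the separate, relaxed molecules of the two sides at ωB97M-V/def2-TZVP//B3LYP-D3(BJ)/def2-SVP in the gas phase. Then comes a reaction energy for the ethoxy member of -73.9 kcal/mol in electronic energy between the separate, relaxed molecules of the two sides at ωB97M-V/def2-TZVP//B3LYP-D3(BJ)/def2-SVP in the gas phase. Among the rings there is a reaction energy for the oxazol-2-yl member of -73.8 kcal/mol in electronic energy between the separate, relaxed molecules of the two sides at ωB97M-V/def2-TZVP//B3LYP-D3(BJ)/def2-SVP in the gas phase. The other ring brings a reaction energy for the 3-furyl member of -73.4 kcal/mol in electronic energy between the separate, relaxed molecules of the two sides at ωB97M-V/def2-TZVP//B3LYP-D3(BJ)/def2-SVP in the gas phase. The remaining group has a reaction energy for the methoxymethyl member of -72.0 kcal/mol in electronic energy between the separate, relaxed molecules of the two sides at ωB97M-V/def2-TZVP//B3LYP-D3(BJ)/def2-SVP in the gas phase.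

Does the reaction energy go along with the barrier here?

Among the six members, in every pair that differs in both, the lower barrier in electronic energy above the separated molecules at ωB97M-V/def2-TZVP//B3LYP-D3(BJ)/def2-SVP in the gas phase goes with the lower reaction energy between the separate, relaxed molecules of the two sides; in two further pairs the barrier differs though the reaction energy does not.

Next comes the geometry at the saddle point. For what lies ahead, the charges are IAO charges and the bond orders are of Wiberg's kind, in the IAO basis, at B3LYP-D3(BJ)/def2-SVP. The transition state is early in all six members. In rising order of the length of C6-C5 at the transition state: the methoxymethyl member, 2.23 Å, and the 3-furyl member, 2.25 Å, and the oxazol-2-yl member, 2.25 Å, and the trifluoromethoxy member, 2.25 Å, and the methoxycarbonyloxy member, 2.26 Å, about the same; the ethoxy member, 2.31 Å. C2-C7 comes in beside it for two of the members: C6-C5 at the transition state of the methoxymethyl member, 2.23 Å, is shorter than C2-C7, 2.60 Å, and C2-C7 at the transition state of the ethoxy member, 2.56 Å, is longer than C6-C5, 2.31 Å.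

Finally, look at the alkyne end that meets C6. For the groups bound through oxygen, the calculation has -0.22 e on C5 at the transition state of the trifluoromethoxy member, -0.23 e on C5 at the transition state of the methoxycarbonyloxy member and -0.24 e on C5 at the transition state of the ethoxy member. The remaining three carry -0.24 e on C5 at the transition state of the oxazol-2-yl member, -0.25 e on C5 at the transition state of the 3-furyl member and -0.26 e on C5 at the transition state of the methoxymethyl member.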